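The forecaster could see the two drawn molecules, the list of bonds that change, the method and the question asked. It could not see any energy, distance or bond order from the calculation. In the names used from here on, partner A is `[O-:4][N+:3]#[C:1]C(F)(F)F`, which bears C1, N3 and O4, and partner B is `C/[CH:7]=[CH:8]/C=O`, which bears C7 and C8. As drawn, partner A is a linear chain of three reacting atoms: C1, which carries the trifluoromethyl group, then N3 with a formal positive charge, then O4 with a formal negative charge. Partner B is an alkene whose C7 carries a methyl group and whose C8 carries the aldehyde group. The whole change is `FC(F)(F)[C:1]#[N+:3][O-:4].C/[CH:7]=[CH:8]/C=O>>C[C@H:7]1[C:1](C(F)(F)F)=[N:3][O:4][C@@H:8]1C=O`. Two new bonds, C1-C7 and O4-C8, join the ends of partner A to the two alkene carbons, so a ring of five atoms closes. In the drawn product the methyl group and the aldehyde group sit on neighbouring ring carbons.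

The forecaster reasoned that the trifluoromethyl group makes partner A electron-poor and that the aldehyde group does the same to partner B. It reasoned that neither partner would then donate well to the other. The forecaster judged the given pairing of termini to be other than the one it would expect to be best for two such partners, and it thought that this should push the barrier up somewhat. For the geometry, the forecaster argued that the carbon end of partner A should be its more reactive terminus and that carbon-carbon bonding should develop at longer range than carbon-oxygen bonding. The carbon-carbon contact was therefore expected to be the shorter of the two at the saddle point. The forecaster thought that the methyl group would leave this ordering unchanged. It pictured both new bonds as still stretched beyond their final lengths yet engaged, and it concluded that the transition state should lie midway along the path.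

The geometry comes first. In the optimised saddle point the five reacting atoms form the ring, with partner B in the s-cis shape, and the structure has a single imaginary frequency of 369i cm-1. The carbon-carbon contact is found as C1-C7 at 2.15 Å at the transition state. For this distance, the forecast of 2.18 Å for C1-C7 is 0.03 Å longer than the calculated value and counts as a hit. At the other end of the ring the calculation places O4-C8 at 2.50 Å. The forecast of 2.40 Å for O4-C8 is 0.10 Å shorter than the calculated value and counts as a hit. For reference, the finished ring has C1-C7 at 1.51 Å at the product end of the path and O4-C8 at 1.45 Å.

The next question is how high the saddle point lies. For all energies, the level is ωB97M-V/def2-TZVP//B3LYP-D3(BJ)/def2-SVP in the gas phase and the energies are given in electronic energy, unless something else is named; a barrier is counted from the complex of the two partners. Pulling the two molecules into their saddle-point shapes has a price, and the 15.9 kcal/mol of electronic energy to distort partner A, the 5.7 kcal/mol of electronic energy to distort partner B and the electronic interaction energy of -15.5 kcal/mol between them add up to the barrier of 6.1 kcal/mol in electronic energy above the separated molecules at B3LYP-D3(BJ)/def2-SVP in the gas phase. Counted from the complex, the computed result is a barrier of 14.9 kcal/mol in electronic energy above the complex of the two partners at ωB97M-V/def2-TZVP//B3LYP-D3(BJ)/def2-SVP in the gas phase. On the height, the blind forecast of 15.0 kcal/mol for the barrier in electronic energy above the complex of the two partners at ωB97M-V/def2-TZVP//B3LYP-D3(BJ)/def2-SVP in the gas phase lies 0.1 kcal/mol over the calculated value and counts as a hit. Beyond the saddle point the ring closure ends with a reaction energy in electronic energy between the minima at the two ends of the path at ωB97M-V/def2-TZVP//B3LYP-D3(BJ)/def2-SVP in the gas phase that comes to -47.6 kcal/mol.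

What remains is how far bonding has come at the saddle point. A definition is needed here: by bond order is meant the Wiberg bond order in the IAO basis, by charge the IAO charge, at B3LYP-D3(BJ)/def2-SVP. The two new bonds show a C1-C7 bond order of 0.31 at the transition state and an O4-C8 bond order of 0.16. Set against the values in the finished ring, C1-C7 stands at 32% of its change in bond order, and O4-C8 stands at 18% of its change in bond order. On average the two forming bonds stand at 25% of their change in bond order. As to the place of the saddle point on the path, the blind forecast that the transition state would be central does not hold: the transition state is early.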